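Two bonds have to be made in `O=c1o[cH:5][cH:9][cH:6][cH:3]1.C[C:1](C(F)(F)F)=[CH2:2]>>C[C@:1]1(C(F)(F)F)[C@@H:5]2OC(=O)[C@@H:3]([CH:6]=[CH:9]2)[CH2:2]1`: C3-C2 and C5-C1, and no bond is broken outright. The drawn double bonds C3-C6 and C9-C5 drop to single bonds, C6-C9 rises to a double bond, and C2-C1 drops to a single bond. The ring of `O=c1[cH:3][cH:6][cH:9][cH:5]o1` has six members. Going round from the carbonyl carbon, it runs through C3, C6, C9 and C5 to the ring oxygen. C3 and C5 are the ends of the four-carbon stretch of this ring, and each receives one new bond; C6 and C9, between them, receive none. The alkene `[CH2:2]=[C:1](C)C(F)(F)F` brings its methylene end C2 and the carbon C1, which carries the methyl group and the trifluoromethyl group. Both groups stay on C1, and C2 keeps its two hydrogens. In `C[C@@:1]1(C(F)(F)F)[CH2:2][C@@H:3]2[CH:6]=[CH:9][C@H:5]1OC2=O` the ester group bridges C3 and C5: the carbonyl carbon remains on C3 and the ring oxygen on C5. C2 links C3 to C1, and C6-C9 is the one carbon-carbon double bond left. C1 ends up with four carbon neighbours. The step drawn here, read from left to right, is a Diels-Alder reaction of a 2-pyrone with an alkene.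

The setting, unless another is named: electronic energy, B3LYP-D3(BJ)/def2-SVP, the gas phase; a barrier is measured from the complex of the two partners. Bond orders are Wiberg bond orders in the IAO basis. Along the path, the pairs to look at are C3 with C2 and C5 with C1: once 4% of the stretch of the path in which the bonds change lies behind, the electronic energy at B3LYP-D3(BJ)/def2-SVP in the gas phase has come to 11.2 kcal/mol above the complex of the two partners; C3-C2 measures 2.63 Å (bond order 0.06), C5-C1 measures 2.66 Å (0.05).

Where does the transition state lie? 48% of the stretch of the path in which the bonds change lies before the transition state, and judged by how far the bond changes have come, the transition state is early. How high is that saddle point? The calculation gives a barrier of 23.2 kcal/mol in electronic energy above the complex of the two partners at B3LYP-D3(BJ)/def2-SVP in the gas phase. Beside it stands a barrier of 26.0 kcal/mol in electronic energy above the complex of the two partners at ωB97M-V/def2-TZVP//B3LYP-D3(BJ)/def2-SVP in the gas phase.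

Do C3-C2 and C5-C1 change together or one after the other? Along the path C3-C2 and C5-C1 change together. At the transition state, C3-C2 and C5-C1 are about equally far along. C3-C2 reaches half of its change at 54% of the stretch of the path in which the bonds change, and C5-C1 reaches half of its change at 56% of that stretch. The path has a single stage.

Turning once more to C3-C2 and C5-C1, once 98% of the stretch of the path in which the bonds change lies behind, the electronic energy at B3LYP-D3(BJ)/def2-SVP in the gas phase has come to 8.1 kcal/mol below the complex of the two partners; C3-C2 measures 1.68 Å (bond order 0.91), C5-C1 measures 1.70 Å (0.88). At 98% of that stretch the path is not yet at its end: the energy there lies 9.2 kcal/mol above the minimum at the product end of the path. The step has a reaction energy of -17.3 kcal/mol in electronic energy between the minima at the two ends of the path at B3LYP-D3(BJ)/def2-SVP in the gas phase.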